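Look at what is drawn, class: `CC(C)/[CH:8]=[S+:7]/[O-:1].C[CH:9]=[CH2:5]>>CC(C)[C@H:8]1[S:7][O:1][CH2:5][C@@H:9]1C`. Which groups sit on the reacting atoms? C8 carries an isopropyl group and one hydrogen, and it is double-bonded to S7, the middle atom, which bears the formal plus charge. O1, at the other end, bears the formal minus charge. In the second molecule, C9 carries a methyl group and C5 is a methylene end. What has to happen? Two bonds form, C8-C9 and O1-C5, and the product has a ring of five atoms: C8, S7, O1, C5 and C9. In the same step, C8-S7 drops to a single bond and C9-C5 drops to a single bond. The isopropyl group stays on C8, and the methyl group stays on C9.

As drawn, from left to right, this step is a 1,3-dipolar cycloaddition of a sulfine (a thiocarbonyl oxide) to an alkene.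

Now to the saddle point. Its reacting atoms form a ring of five atoms, and its shape is exo. This structure and the minima on both sides were optimised at B3LYP-D3(BJ)/def2-SVP, and every other level you meet here is a single point on those geometries. Two questions are open. What does a change of level do to the barrier of this one saddle point? And how high is that barrier at each level? First, the convention for the energies.

The level is B3LYP-D3(BJ)/def2-SVP in the gas phase and the energies are given in electronic energy, unless something else is named; a barrier is counted from the separated molecules.

Begin with the two levels that share the basis set of the geometry's own level. Set against B3LYP-D3(BJ)/def2-SVP, B3LYP/def2-SVP//B3LYP-D3(BJ)/def2-SVP raises the barrier, counted from the separated molecules, by 8.8 kcal/mol, both in electronic energy in the gas phase. Now the second of these two levels. Set against B3LYP-D3(BJ)/def2-SVP, ωB97X-D/def2-SVP//B3LYP-D3(BJ)/def2-SVP raises the barrier, counted from the separated molecules, by 4.8 kcal/mol, both in electronic energy in the gas phase. What about a change of basis set? Set against B3LYP-D3(BJ)/def2-SVP, B3LYP-D3(BJ)/6-31G(d)//B3LYP-D3(BJ)/def2-SVP moves the barrier, counted from the separated molecules, by 0.2 kcal/mol, which counts as about the same, both in electronic energy in the gas phase.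

So what are the barriers themselves? Take the geometry's own level, then the others in the same order. The calculation gives an 11.6 kcal/mol barrier in electronic energy above the separated molecules at B3LYP-D3(BJ)/def2-SVP in the gas phase. Next in line stands a 20.3 kcal/mol barrier in electronic energy above the separated molecules at B3LYP/def2-SVP//B3LYP-D3(BJ)/def2-SVP in the gas phase. After that you have a 16.4 kcal/mol barrier in electronic energy above the separated molecules at ωB97X-D/def2-SVP//B3LYP-D3(BJ)/def2-SVP in the gas phase. The last of the four comes out at an 11.8 kcal/mol barrier in electronic energy above the separated molecules at B3LYP-D3(BJ)/6-31G(d)//B3LYP-D3(BJ)/def2-SVP in the gas phase.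

Now look at the two ends of the path, with `CC(C)[C@H]1SOC[C@@H]1C` on the right-hand side. What separates them? Start again from the geometry's own level, where the computed step has a reaction energy of -43.9 kcal/mol in electronic energy between the separate, relaxed molecules of the two sides at B3LYP-D3(BJ)/def2-SVP in the gas phase. Next in line stands a reaction energy of -35.5 kcal/mol in electronic energy between the separate, relaxed molecules of the two sides at B3LYP/def2-SVP//B3LYP-D3(BJ)/def2-SVP in the gas phase. After that you have a reaction energy of -49.4 kcal/mol in electronic energy between the separate, relaxed molecules of the two sides at ωB97X-D/def2-SVP//B3LYP-D3(BJ)/def2-SVP in the gas phase. The last of the four is a reaction energy of -42.8 kcal/mol in electronic energy between the separate, relaxed molecules of the two sides at B3LYP-D3(BJ)/6-31G(d)//B3LYP-D3(BJ)/def2-SVP in the gas phase. Outside that comparison, ωB97M-V/def2-TZVP, which benchmarks usually find more accurate, gives this step a barrier of 22.5 kcal/mol and a reaction energy of -35.3 kcal/mol on the same geometries.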